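Start with what is drawn: `[O-:8][N+:9]#[C:3]Br` meets `CO/[CH:4]=[CH:5]/C=O`. A bromine sits on C3, and C3 is bonded to N9, which carries O8. C4 and C5 share the double bond of the partner molecule. C4 bears a methoxy group, and C5 bears a formyl group. Which atoms can join? C3 and O8 are the two ends of one three-atom unit, and C4 and C5 are the two ends of the double bond, so you can close a five-membered ring in two ways.

Here is the fork. C5 is the formyl-bearing carbon, and each path is named for the atom that C5 bonds to. On the formyl-bearing carbon at oxygen path, C3-C4 forms and O8-C5 forms, giving `CO[C@H:4]1[C:3](Br)=[N:9][O:8][C@@H:5]1C=O`. On the formyl-bearing carbon at carbon path, C3-C5 forms and O8-C4 forms, giving `CO[C@H:4]1[O:8][N:9]=[C:3](Br)[C@@H:5]1C=O`. Either way, C4-C5 drops to a single bond, and C3-N9 drops from a triple to a double bond. Now compare the two rings as drawn. In the ring of the carbon path, C4 carries two oxygens, the methoxy oxygen and O8. In the ring of the oxygen path, C4 carries the methoxy oxygen and is bonded to C3.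

What would you expect from the structures alone? The forecaster reasoned that C3 would be the electrophilic end and O8 the nucleophilic end. The forecaster thought that the bromine would make C3 even more electron-poor. It argued that the methoxy and formyl groups would polarize the double bond in the same direction. The forecaster pictured extra electron density on C5 and a deficit on C4. It reasoned that C3 should pair with C5, and that O8 should pair with C4. The forecaster judged that the other pairing would be mismatched at both ends. It reasoned that a carbon with two oxygens would be stabilizing on the way to the transition state. The forecaster expected that the formyl-bearing carbon at carbon path would have the clearly lower barrier, by a gap to which it put a figure.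

Energies are given in electronic energy at ωB97M-V/def2-TZVP//B3LYP-D3(BJ)/def2-SVP in the gas phase, unless something else is named, and a barrier is counted from the separated molecules. The blind forecast that the formyl-bearing carbon at carbon path would have the lower barrier holds: the barrier in electronic energy above the separated molecules at ωB97M-V/def2-TZVP//B3LYP-D3(BJ)/def2-SVP in the gas phase on the formyl-bearing carbon at carbon path, 11.1 kcal/mol, is lower than that on the formyl-bearing carbon at oxygen path, 14.5 kcal/mol. As for the margin, the blind forecast of 4.0 kcal/mol for the gap by which the formyl-bearing carbon at carbon path would lie below the other, both barriers taken in electronic energy above the separated molecules at ωB97M-V/def2-TZVP//B3LYP-D3(BJ)/def2-SVP in the gas phase, came out 0.6 kcal/mol too large, which counts as a hit.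

Now walk each path to its saddle point. In both transition states the reacting atoms form a ring of five atoms, and the formyl group is s-cis to the reacting C4-C5 double bond. Bond orders are Wiberg bond orders in the IAO basis, at B3LYP-D3(BJ)/def2-SVP. Where do you find the new bonds? The optimised structure has lengths of 2.11 Å for C3-C4 and 2.36 Å for O8-C5 at the transition state of the formyl-bearing carbon at oxygen path. In bond order, C3-C4 has made 36% of its change in bond order, and O8-C5 has made 22% of its change in bond order. Turn to the rival saddle point, which has lengths of 2.27 Å for C3-C5 and 2.39 Å for O8-C4 at the transition state of the formyl-bearing carbon at carbon path. Here C3-C5 has made 25% of its change in bond order, and O8-C4 has made 19% of its change in bond order. How far along the path do these structures stand? The transition state is early in both paths.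

Set the two paths side by side, and in the calculation the barrier in electronic energy above the separated molecules at ωB97M-V/def2-TZVP//B3LYP-D3(BJ)/def2-SVP in the gas phase of the formyl-bearing carbon at carbon path lies 3.4 kcal/mol below that of the formyl-bearing carbon at oxygen path. The formyl-bearing carbon at carbon path is favoured over the formyl-bearing carbon at oxygen path, of the paths computed.

What about the two rings at the end of the road? Computed from end to end, the reaction energy in electronic energy between the separate, relaxed molecules of the two sides at ωB97M-V/def2-TZVP//B3LYP-D3(BJ)/def2-SVP in the gas phase on the formyl-bearing carbon at carbon path, -52.8 kcal/mol, is lower than that on the formyl-bearing carbon at oxygen path, -45.1 kcal/mol. In the calculation, finally, the barrier in electronic energy above the separated molecules at B3LYP-D3(BJ)/def2-SVP in the gas phase on the formyl-bearing carbon at oxygen path, 8.7 kcal/mol, is higher than that on the formyl-bearing carbon at carbon path, 5.7 kcal/mol.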